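Take the groups at the reacting atoms in this reaction as drawn: `CC[CH2:5][C:6]1([N+:7](C)(C)[O-:4])CCC1>>CC[CH:5]=[C:6]1CCC1.C[N:7](C)[OH:4]`. As drawn, from left to right, this step is a Cope elimination.

In the reactant, C6 carries N7 and is a member of a four-membered carbon ring. N7 bears the formal positive charge and holds two methyl groups as well as O4, which bears the formal negative charge; the molecule is an amine oxide, with the two charges on neighbouring atoms. C6 has no hydrogen of its own. Its other neighbour outside the ring is C5, a methylene carbon that also holds an ethyl group, and H5 is one of the two hydrogens on C5. Two bonds break and one forms: H5-C5 breaks, H5-O4 forms and C6-N7 breaks. H5 passes from C5 to O4. C5-C6 rises to a double bond. One product is the hydrocarbon propylidenecyclobutane, with the ethyl group on the alkene carbon C5. The other is the neutral dimethylhydroxylamine, with the former H5 on O4.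

The geometries are those optimised in the gas phase, and a solvent model enters by single-point energies on them; all barriers rest on electronic energies from B3LYP-D3(BJ)/def2-SVP; the zero of every barrier is the reactant at its lowest located minimum. This step has a barrier of 22.5 kcal/mol in the gas phase and one of 24.8 kcal/mol in a conductor-like polarizable continuum model of toluene; that makes a shift of +2.3 kcal/mol. Looking at all 86 counted steps of this class, eight of ten shifts lie from +1.5 kcal/mol to +3.0 kcal/mol, around a median of +2.4 kcal/mol; this step, itself not counted, lies within that span. Should a further step of the class come up, the class's rule gives that step's barrier in the conductor-like model of toluene as the one in the gas phase plus 2.4 kcal/mol, the margin being 0.9 kcal/mol, the span's greatest distance from the median; the margin tells how well the one medium's barrier can stand in for the other's, nothing on the continuum model's accuracy. Worked through for this step, 22.5 kcal/mol plus 2.4 kcal/mol equals 24.9 kcal/mol, beside 24.8 kcal/mol computed in the conductor-like model of toluene, a distance of 0.1 kcal/mol, inside the margin; without the 2.4 kcal/mol of the rule the gap is 2.3 kcal/mol. With the geometries unchanged, a better level, ωB97M-V/def2-TZVP, gives this step a gas-phase barrier of 32.1 kcal/mol.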